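`COC[S@:3](C)=O.C[C:9](=[O:6])[O:7][OH:2]`

The sulfur S3 carries a methyl group, a methoxymethyl group and one oxygen. Its partner is a peracid: O2 bears H2 and is joined to O7, and O7 sits on the acetyl carbon C9, which also holds the carbonyl oxygen O6. The reaction as drawn is `COC[S@:3](C)=O.C[C:9](=[O:6])[O:7][OH:2]>>COC[S@:3](C)(=O)=[O:2].C[C:9]([OH:6])=[O:7]`. As drawn, from left to right, this step is an oxidation of a sulfoxide to a sulfone by a peracid.

Which bonds change? S3-O2 and H2-O6 form, while O2-H2 and O2-O7 break. C9-O6 drops to a single bond and O7-C9 rises to a double bond.

What should that cost? From the structures one would expect S3 to attack O2 as a nucleophile. The forecaster reasoned that a sulfur already oxidised would hold its lone pair tightly. The methoxymethyl group should dampen that nucleophile slightly. The acetyl group should make O2 a good electrophile and O6 a good proton acceptor. The forecaster judged the barrier from these effects combined. The forecaster reasoned that trading the weak oxygen-oxygen bond and a sulfur lone pair for a very strong sulfur-oxygen bond would release a great deal of energy. The relaxation of the peracid to a stable carboxylic acid should add to that.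

How high is the barrier, then? Unless something else is named, an energy here is an electronic energy at ωB97M-V/def2-TZVP on geometries from B3LYP-D3(BJ)/def2-SVP in the gas phase, and a barrier is counted from the separated molecules. The calculation finds a barrier of 17.7 kcal/mol in electronic energy above the separated molecules at ωB97M-V/def2-TZVP//B3LYP-D3(BJ)/def2-SVP in the gas phase. The blind forecast of 19.0 kcal/mol for the barrier in electronic energy above the separated molecules at ωB97M-V/def2-TZVP//B3LYP-D3(BJ)/def2-SVP in the gas phase lies 1.3 kcal/mol over the calculated value and counts as a hit.

From where else can the count start? The two partners also form a complex at the reactant end of the path, and that complex is a starting point of its own. Seen from there, the step shows a barrier of 22.5 kcal/mol in electronic energy above the complex of the two partners at ωB97M-V/def2-TZVP//B3LYP-D3(BJ)/def2-SVP in the gas phase.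

How far apart do the two zeros lie on the level that supplied the geometries? Counted from the complex of the two partners the barrier in electronic energy at B3LYP-D3(BJ)/def2-SVP in the gas phase is 9.1 kcal/mol higher than counted from the separated molecules. The depth of the complex is no sharp number here: in a double-zeta basis close partners borrow each other's basis functions, and that lowers both the complex and the transition state by a few kcal/mol against the separated molecules.

What do other levels say of the same saddle point? On the geometries optimised at B3LYP-D3(BJ)/def2-SVP, the saddle point's and those of the minima on both sides, the barrier in electronic energy above the separated molecules in the gas phase comes to 4.7 kcal/mol at B3LYP-D3(BJ)/def2-SVP, 18.9 kcal/mol at M06-2X/6-31G(d), 21.0 kcal/mol at M06-2X/def2-TZVP and 17.7 kcal/mol at ωB97M-V/def2-TZVP. Two shifts start from the level of the geometries. Going from B3LYP-D3(BJ)/def2-SVP to M06-2X/6-31G(d)//B3LYP-D3(BJ)/def2-SVP, in electronic energy in the gas phase, raises the barrier, counted from the separated molecules, by 14.2 kcal/mol. Likewise, going from B3LYP-D3(BJ)/def2-SVP to M06-2X/def2-TZVP//B3LYP-D3(BJ)/def2-SVP, in electronic energy in the gas phase, raises the barrier, counted from the separated molecules, by 16.3 kcal/mol.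

Where does the step lead? The two sides show a -71.7 kcal/mol reaction energy in electronic energy between the separate, relaxed molecules of the two sides at ωB97M-V/def2-TZVP//B3LYP-D3(BJ)/def2-SVP in the gas phase. The blind forecast of -62.0 kcal/mol for the reaction energy in electronic energy between the separate, relaxed molecules of the two sides at ωB97M-V/def2-TZVP//B3LYP-D3(BJ)/def2-SVP in the gas phase lies 9.7 kcal/mol over the calculated value. The path shows a -77.1 kcal/mol reaction energy in electronic energy between the minima at the two ends of the path at ωB97M-V/def2-TZVP//B3LYP-D3(BJ)/def2-SVP in the gas phase. Its ends also show a -62.5 kcal/mol reaction energy in electronic energy between the minima at the two ends of the path at B3LYP-D3(BJ)/def2-SVP in the gas phase.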